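I start at the reactant end of the path, with the drawing of the whole step: `c1ccc([C:1]#[N+:9][S-:7])cc1.c1coc([CH:6]=[CH2:5])n1>>c1ccc([C:1]2=[N:9][S:7][CH2:5][C@H:6]2c2ncco2)cc1`. The step drawn here, read from left to right, is a 1,3-dipolar cycloaddition of a nitrile sulfide to an alkene. I take the structures one at a time, and I read each atom by its label. One partner is `c1ccc([C:1]#[N+:9][S-:7])cc1`. A phenyl ring is bonded to C1. C1 is triple-bonded to N9, and N9 is bonded to S7. N9 is drawn with a plus sign and S7 with a minus sign. C1 and S7 are the ends of the chain C1, N9, S7. S7 has no bond to carbon on the left of the arrow.

The other partner is `c1coc([CH:6]=[CH2:5])n1`. It carries a five-membered ring with one oxygen and one nitrogen. C6 is bonded to the ring carbon between those two atoms. C6 is double-bonded to C5, and C5 is the methylene end. C5 carries two hydrogens and C6 carries one.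

Now the other side of the arrow: `c1ccc([C:1]2=[N:9][S:7][CH2:5][C@H:6]2c2ncco2)cc1`. C1 is bonded to C6 there. S7 is bonded to C5 there. N9 stands between C1 and S7. The product holds a new five-membered ring. C6 is a stereocentre in this drawing.

I write down the changes. Two bonds form: C1-C6 and S7-C5. C6-C5 drops to a single bond. C1-N9 is triple on the left of the arrow and double on the right.

I fix my terms now. What follows is electronic energy at B3LYP-D3(BJ)/def2-SVP in the gas phase, with each barrier counted from the complex of the two partners, wherever nothing else is named. By bond order is meant the Wiberg bond order in the IAO basis, by charge the IAO charge. Two things are open, and I take them in turn.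

Where does the transition state lie? 48% of the stretch of the path in which the bonds change lies before the transition state. I look at C1-C6 and S7-C5 now. 48% of the way along the stretch of the path in which the bonds change, the electronic energy at B3LYP-D3(BJ)/def2-SVP in the gas phase lies 12.5 kcal/mol above the complex of the two partners; C1-C6 measures 2.30 Å (bond order 0.28), S7-C5 measures 2.53 Å (0.36). I commit to a height for the step. The barrier comes out as a 12.5 kcal/mol barrier at B3LYP-D3(BJ)/def2-SVP in the gas phase, in electronic energy, above the complex of the two partners. Beside it stands a 14.2 kcal/mol barrier at ωB97M-V/def2-TZVP//B3LYP-D3(BJ)/def2-SVP in the gas phase, in electronic energy, above the complex of the two partners. How far along are the forming bonds at the transition state? At the transition state the two forming bonds stand, on average, at 33% of their change in bond order; under 40% counts as early and over 60% as late, so it is early; the per cent of the stretch measures something else, the place on the way.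

Do S7-C5 and C1-C6 change together, or one after the other? Along the path S7-C5 and C1-C6 change together. The path has a single stage.

I go on with C1-C6 and S7-C5. 97% of the way along the stretch of the path in which the bonds change, the electronic energy at B3LYP-D3(BJ)/def2-SVP in the gas phase lies 18.9 kcal/mol below the complex of the two partners; C1-C6 measures 1.67 Å (bond order 0.89), S7-C5 measures 2.02 Å (0.90). At 97% of that stretch the path is not yet at its end: the energy there lies 11.2 kcal/mol above the minimum at the product end of the path. The calculation gives a -30.1 kcal/mol reaction energy at B3LYP-D3(BJ)/def2-SVP in the gas phase, in electronic energy, between the minima at the two ends of the path. On the same geometries the more reliable ωB97M-V/def2-TZVP gives this step a reaction energy of -41.4 kcal/mol.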